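On seeing `C/[CH:8]=[CH:5]\[NH:4][CH:2]=O` beside `[H]/[N:4]=[CH:5]/[CH:8](C)[CH:2]=O`, the forecaster thought of the formyl group as handed from nitrogen to carbon over the three-atom unit made of N4, C5 and C8. As drawn, N4-C2 breaks and C2-C8 forms, while the double bond of the reactant between C5 and C8 appears in the product between N4 and C5. The reacting atoms N4, C5, C8 and C2 form a ring of four atoms at the transition state.

The forecaster reasoned that a migrating acyl carbon should be able to bind to both termini at once through its empty carbonyl antibonding orbital. It reasoned that this should make the shift cheaper than that of an alkyl group, although the small ring would remain costly. The forecaster argued that further cost should come from giving up the amide conjugation of the reactant and from turning the formyl group toward C8. From shifts of this type it expected a barrier within a certain range and guessed a value inside that range. For the geometry, the forecaster pictured C2 bridging the gap between N4 and C8. It expected the bond to nitrogen to be stretched beyond its amide length and the bond to carbon to be longer than a finished single bond. The forecaster judged that both bonds would be partial to a like degree, and it concluded that the transition state would be central.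

The energies are electronic energies at B3LYP-D3/TZVP in the gas phase, each side as the set optimised it: the energies and the saddle point come from the RGD1 data set, which assigned the saddle point to this reaction with a trained classifier and reports no path followed from it at a DFT level. Ours are the bond orders (Wiberg, IAO basis) and the IAO charges, at B3LYP-D3(BJ)/def2-SVP on the set's geometries.

The geometry of the four-membered ring comes first. For the forming bond the optimised saddle point has a C2-C8 distance of 2.08 Å at the transition state; the forecast of 1.95 Å for C2-C8 came out 0.13 Å too short, which counts as a hit. The breaking bond appears there with an N4-C2 distance of 1.64 Å. On that second length: the forecast of 1.75 Å for N4-C2 came out 0.11 Å too long, which counts as a hit.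

The bond orders describe the same picture in another currency. The two bonds to the migrating carbon appear as C2-C8 with a bond order of 0.43 and N4-C2 with a bond order of 0.70. The backbone of the three-atom unit shows N4-C5 with a bond order of 1.59 and C5-C8 with a bond order of 1.23. Expressed as shares of the change between reactant and product, C2-C8 has made 43% of its change in bond order, and N4-C2 has made 42% of its change in bond order. C2-C8 and N4-C2 are about equally far along at the transition state, and the analysis assigns a synchronicity of 1.00 at the transition state. As to where the saddle point lies between the two sides, the blind forecast that the transition state would be central holds: the saddle point is central.

The energies remain. The data set's values for the two sides correspond to a 16.1 kcal/mol reaction energy. For the back reaction there is a reverse barrier above the product that comes to 53.6 kcal/mol. In the forward direction the calculation gives a barrier of 69.7 kcal/mol above the reactant; the blind forecast of 62.0 kcal/mol for the barrier came out 7.7 kcal/mol too low.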